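I look at the drawing first: `CC(C)Cc1ccc[c:4]([N:2]=[N+:6]=[N-:9])[n:7]1>>CC(C)Cc1ccc[c:4]2[n:2][n:6][n:9][n:7]12`. The azide chain sits on C4 and runs N2, N6, N9. Right next to C4 stands the ring nitrogen N7. The other carbon beside N7 carries the isobutyl group. One new bond forms here, N7-N9. The product holds a five-membered ring fused to the six-membered ring. The step drawn here, read from left to right, is an azide-tetrazole ring closure.

Before any number, I ask what one would expect from these structures. The forecaster reasoned that bending the azide chain toward N7 would cost energy. The forecaster judged N7 nucleophilic and well placed, and it thought this would keep the barrier from being high. The forecaster expected the isobutyl group to push back against closure and raise the barrier a little. For the product, the forecaster expected the new ring to be a gain. It expected the lost N7 lone pair and the lost azide conjugation to count against that gain. The forecaster expected the cyclic form to lie below the open one, with the isobutyl group trimming the difference.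

Now I need an energy. I fix the convention: unless something else is named, barriers are counted from the reactant at its lowest located minimum and given in electronic energy, in the gas phase, at ωB97M-V/def2-TZVP//B3LYP-D3(BJ)/def2-SVP. The calculation gives a barrier of 19.2 kcal/mol above the reactant at its lowest located minimum, in electronic energy at ωB97M-V/def2-TZVP//B3LYP-D3(BJ)/def2-SVP in the gas phase. The blind forecast of 22.0 kcal/mol for the barrier in electronic energy above the reactant at its lowest located minimum at ωB97M-V/def2-TZVP//B3LYP-D3(BJ)/def2-SVP in the gas phase turned out 2.8 kcal/mol too high.

I commit to that number and move on to the other kinds of energy. The first stop is a barrier of 18.8 kcal/mol above the reactant at its lowest located minimum, in electronic energy with zero-point energy at ωB97M-V/def2-TZVP//B3LYP-D3(BJ)/def2-SVP in the gas phase. Then comes a barrier of 18.2 kcal/mol above the reactant at its lowest located minimum, in enthalpy at ωB97M-V/def2-TZVP//B3LYP-D3(BJ)/def2-SVP in the gas phase. Next I take a barrier of 19.6 kcal/mol above the reactant at its lowest located minimum, in free energy (harmonic, 1 atm) at ωB97M-V/def2-TZVP//B3LYP-D3(BJ)/def2-SVP in the gas phase.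

In Grimme's treatment, each vibration's entropy lies between that of a harmonic oscillator and that of a free rotor, and the softer the vibration, the closer it comes to the rotor, while zero-point energy and enthalpy stay harmonic. That treatment yields a barrier of 19.4 kcal/mol above the reactant at its lowest located minimum, in free energy (low modes after Grimme, 1 atm) at ωB97M-V/def2-TZVP//B3LYP-D3(BJ)/def2-SVP in the gas phase. For the standard state, I note a barrier of 19.6 kcal/mol above the reactant at its lowest located minimum, in free energy (harmonic, 1 M) at ωB97M-V/def2-TZVP//B3LYP-D3(BJ)/def2-SVP in the gas phase and a barrier of 19.4 kcal/mol above the reactant at its lowest located minimum, in free energy (low modes after Grimme, 1 M) at ωB97M-V/def2-TZVP//B3LYP-D3(BJ)/def2-SVP in the gas phase.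

Next I keep the geometries and change the method. Level after level on the same structures (the saddle point and the minima on both sides, from B3LYP-D3(BJ)/def2-SVP), the barrier in electronic energy above the reactant at its lowest located minimum in the gas phase reads 19.4 kcal/mol at B3LYP-D3(BJ)/def2-SVP, 19.3 kcal/mol at B3LYP-D3(BJ)/def2-TZVP, 21.3 kcal/mol at M06-2X/6-311+G(d,p), 22.6 kcal/mol at M06-2X/def2-TZVP and 19.2 kcal/mol at ωB97M-V/def2-TZVP. I go through the shifts one at a time. Set against B3LYP-D3(BJ)/def2-SVP, B3LYP-D3(BJ)/def2-TZVP//B3LYP-D3(BJ)/def2-SVP moves the barrier, counted from the reactant at its lowest located minimum, by 0.1 kcal/mol: the two values count as about the same; both barriers are in electronic energy in the gas phase. Set against B3LYP-D3(BJ)/def2-SVP, M06-2X/6-311+G(d,p)//B3LYP-D3(BJ)/def2-SVP raises the barrier, counted from the reactant at its lowest located minimum, by 1.9 kcal/mol; both barriers are in electronic energy in the gas phase. Set against B3LYP-D3(BJ)/def2-SVP, M06-2X/def2-TZVP//B3LYP-D3(BJ)/def2-SVP raises the barrier, counted from the reactant at its lowest located minimum, by 3.2 kcal/mol; both barriers are in electronic energy in the gas phase.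

Continuum solvent is my final check. The barrier, counted from the reactant at its lowest located minimum, falls by 1.4 kcal/mol on the way from the gas phase into a conductor-like polarizable continuum model of acetonitrile, at B3LYP-D3(BJ)/def2-SVP, in electronic energy. The barrier, counted from the reactant at its lowest located minimum, falls by 2.1 kcal/mol on the way from the gas phase into the SMD (solvation model based on density) continuum model of acetonitrile, at B3LYP-D3(BJ)/def2-SVP, in electronic energy. The barrier, counted from the reactant at its lowest located minimum, falls by 1.3 kcal/mol on the way from the gas phase into the SMD (solvation model based on density) continuum model of toluene, at B3LYP-D3(BJ)/def2-SVP, in electronic energy. The barrier, counted from the reactant at its lowest located minimum, moves by 0.7 kcal/mol on the way from the gas phase into a conductor-like polarizable continuum model of toluene, at B3LYP-D3(BJ)/def2-SVP, in electronic energy: the two values count as about the same.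

That leaves the place where the step leads. The path ends with a -6.0 kcal/mol reaction energy between the minima at the two ends of the path, in electronic energy at ωB97M-V/def2-TZVP//B3LYP-D3(BJ)/def2-SVP in the gas phase. The two species show a -6.0 kcal/mol reaction energy between the reactant and the product, each at its lowest located minimum, in electronic energy at ωB97M-V/def2-TZVP//B3LYP-D3(BJ)/def2-SVP in the gas phase. The closure also has a -0.8 kcal/mol reaction energy between the minima at the two ends of the path, in electronic energy at B3LYP-D3(BJ)/def2-SVP in the gas phase. The blind forecast of -3.0 kcal/mol for the reaction energy in electronic energy between the reactant and the product, each at its lowest located minimum at ωB97M-V/def2-TZVP//B3LYP-D3(BJ)/def2-SVP in the gas phase turned out 3.0 kcal/mol too high.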